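`COc1ccc([C:5]#[N+:4][CH2-:2])cc1.FC(F)(F)[CH:3]=[CH2:9]`

Notes to self, straight from the drawing. A para-methoxyphenyl group sits on C5 of the ylide, and a trifluoromethyl group sits on C3 of the alkene, right next to the terminal carbon C9: `COc1ccc([C:5]#[N+:4][CH2-:2])cc1.FC(F)(F)[CH:3]=[CH2:9]>>COc1ccc([C:5]2=[N:4][CH2:2][CH2:9][C@H:3]2C(F)(F)F)cc1`. The step drawn here, read from left to right, is a 1,3-dipolar cycloaddition of a nitrile ylide to an alkene.

Left side, first molecule: the nitrile ylide, a chain of C5, N4 and C2. C5 carries the aryl ring and has a triple bond to N4. N4 bears a formal plus charge. C2 is a methylene end with two hydrogens and a formal minus charge. Left side, second molecule: 3,3,3-trifluoropropene, a neutral alkene with its double bond between C3 and C9. C3 has one hydrogen and the trifluoromethyl group; C9 has two hydrogens.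

Right side: one neutral molecule, a cyclic imine. Its five-membered ring has four carbons and one nitrogen, running C5, N4, C2, C9, C3 and closing back on C5. Two bonds form. The new bond C5-C3 joins the carbon with the aryl ring to the carbon with the trifluoromethyl group, which puts those two groups on neighbouring ring atoms. The new bond C2-C9 joins the two methylene carbons. C3-C9 drops to a single bond. The triple bond of the ylide appears as the double bond of the imine, and the formal charges are gone. No bond is lost outright in the drawing. C3 ends up as a stereocentre with hydrogen, the trifluoromethyl group, C5 and C9 around it, drawn as one configuration.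

Each reaction energy is taken between the separate, relaxed molecules of the two sides; one set of geometries, optimised at B3LYP-D3(BJ)/def2-SVP, serves both levels; the comparison is of electronic energies in the gas phase. For this step the calculation gives a reaction energy of -74.6 kcal/mol at B3LYP-D3(BJ)/def2-SVP and of -79.1 kcal/mol at ωB97M-V/def2-TZVP, a shift of -4.5 kcal/mol. Within the class, over 262 counted steps, shifts run from -7.9 kcal/mol to -5.8 kcal/mol in eight cases of ten, with a median of -6.6 kcal/mol; this step, one of those counted, lies over that span. With a further step of this class in hand, take 6.6 kcal/mol off the value at B3LYP-D3(BJ)/def2-SVP, and the result estimates that step's reaction energy at ωB97M-V/def2-TZVP, with a margin of 1.3 kcal/mol, that span's farthest reach from its median; the margin tells how well the one level can stand in for the other in this class, not how accurate either is. Worked on this step, -74.6 kcal/mol less 6.6 kcal/mol makes -81.2 kcal/mol; the calculation at ωB97M-V/def2-TZVP has -79.1 kcal/mol; the difference, 2.1 kcal/mol, is outside the margin.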